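Here is the step, `[CH:7]#[CH:8].COC(=O)c1ccc([S:5][OH:4])cc1>>COC(=O)c1ccc([S@:5]([CH:8]=[CH2:7])=[O:4])cc1`: C7-H4 and C8-S5 have to form, and O4-H4 has to break. The step drawn here, read from left to right, is a syn addition of a sulfenic acid to an alkyne over five centres, giving the vinyl sulfoxide. What are you looking at on the left? One molecule is ethyne, a two-carbon chain in which C7 and C8 share a triple bond and each carries one hydrogen of its own. Its partner is a benzene ring with two groups para to each other: a methyl ester and the sulfenic acid unit, in which S5 is bonded to a ring carbon and to O4, and O4 carries H4. And on the right? You find one molecule, the vinyl sulfoxide. Where has H4 gone? It passes from O4 to C7, and C7 now bears two hydrogens as a methylene end. C8 carries one hydrogen, S5 and a double bond to C7, the triple bond of the left side being drawn double here. What surrounds S5 on this side? You see three groups on it: the ring, C8 and O4, with the sulfur-oxygen link drawn double. The drawing also gives S5 a fixed configuration, as a stereocentre. The geometries come from B3LYP-D3(BJ)/def2-SVP and stay the same at both levels; the energies are electronic, in the gas phase; reaction energies are differences between the separate, relaxed molecules of the two sides. For this step the calculation gives a reaction energy of -26.9 kcal/mol at M06-2X/def2-TZVP and of -29.8 kcal/mol at ωB97M-V/def2-TZVP, a shift of -2.9 kcal/mol. In this class, with 289 steps counted, shifts run from -3.4 kcal/mol to -2.6 kcal/mol in eight cases of ten, with a median of -2.9 kcal/mol; this step is among those counted and lies inside that span. Given a further step of the class, take 2.9 kcal/mol off the value at M06-2X/def2-TZVP, and the result estimates its reaction energy at ωB97M-V/def2-TZVP, usually to within 0.5 kcal/mol, as far as that span reaches from the median; that margin is on the change of level alone. On this step -26.9 kcal/mol less 2.9 kcal/mol gives -29.8 kcal/mol, which is the value computed at ωB97M-V/def2-TZVP to the tenth.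

How often such an estimate holds was counted on some computed cases of the class; for further cases it may hold less often.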